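The forecaster reasoned from `c1(C)c2c(ccc1Sc1n[c:1](ccc1)[Cl:6])c(cc(o2)CC)=O.c1cc(cc[c:9]1[O-:3])F>>c1c(oc2c(ccc(c2C)Sc2ccc[c:1]([O:3][c:9]3ccc(F)cc3)n2)c1=O)CC.[Cl-:6]` that the ring nitrogen beside C1 could carry the negative charge that would build up. It reasoned that this would make C1 the activated position. The forecaster thought the arylthio substituent would add a further pull. The forecaster judged that a ring with one aza activator would give no deep addition intermediate. The forecaster expected a single displacement with both bonds partial at the saddle point. The forecaster argued that the 4-fluorophenoxide would be a rather weak nucleophile, and the fluorine para to its oxygen should weaken it further. The forecaster expected the attraction between the ion and the polar substrate to be partly given up at the saddle point. It reasoned that disturbing the pyridine ring should cost energy too. The forecaster guessed a barrier from those costs and a length for each changing bond.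

What can test these guesses? First, what exactly is the step? What happens here is an attack by an anion on a halogen-bearing aromatic carbon. Which bonds must change from left to right? C1-O3 forms and C1-Cl6 breaks. The chlorine leaves as chloride.

What kind of numbers will answer the questions?

The neural network potential OrbMol v2 yielded energies and coordinates. Numbers mean gas-phase electronic energy, measured from the complex of both partners, where nothing else is named.

How high must the reactants climb? The calculation returns a 24.6 kcal/mol barrier. The blind guess of 17.0 kcal/mol for the barrier came out 7.6 kcal/mol too low. And what is the balance of the whole step? The step comes with a -15.0 kcal/mol reaction energy, between the minima at either end, the products staying together as one complex. The barrier is that of a single starting conformer.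

What has happened to the charge on the two partners at the saddle point? Charges and Wiberg bond orders stem from GFN2-xTB. The substrate has taken up charge at the saddle point, and the 4-fluorophenoxide has given up charge at the transition state.

Then, how far has each bond changed? The optimised structure shows a C1-O3 bond order of 0.46 in the transition structure, a C1-Cl6 bond order of 0.87 and a C9-O3 bond order of 1.24.

How long is the bond to chlorine? Set side by side, the calculation returns C1-Cl6 at 1.75 Å at the path's start and C1-Cl6 at 1.81 Å at the saddle point. The forecast of 2.10 Å for C1-Cl6 turned out 0.29 Å too long.

What of the bond to oxygen? The optimised structures show C1-O3 at 1.37 Å in the path's last minimum and C1-O3 at 1.83 Å at the saddle point. The guess of 1.85 Å for C1-O3 turned out 0.02 Å too long. The potential aims to copy ωB97M-V in def2-TZVPD. The energy of the saddle point was lowered by three tenths of a kcal/mol, to agree with DFT on like steps.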